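Start with the drawing. Both reactions use the same nitrile sulfide, `[S-:5][N+:9]#[C:4]c1ccccc1`, with sulfur S5 at one end and the nitrile carbon C4 at the other. The partner is a terminal alkene in each case: `C=CC1CC1` carries a cyclopropyl ring and `C=CC(=O)N(C)C` carries a dimethylcarbamoyl group. With labels, the cyclopropyl case runs `c1ccc([C:4]#[N+:9][S-:5])cc1.C1CC1[CH:7]=[CH2:2]>>c1ccc([C:4]2=[N:9][S:5][C@@H:7](C3CC3)[CH2:2]2)cc1`. Two bonds form, C4-C2 at the methylene end of the alkene and S5-C7 at the substituted end. The one thing changed is the group on C7. That group sits right on an atom that gains a bond, and C2 stands next to that atom.

The forecaster reasoned that the nitrile sulfide would pair best with an alkene with a low-lying empty orbital. It reasoned that the dimethylcarbamoyl group would pull electron density out of the alkene and lower that orbital. The forecaster thought that the amide nitrogen would blunt this pull. The forecaster judged that the cyclopropyl group would act as a weak donor and leave its alkene unactivated. The forecaster concluded that electronics would decide and that the dimethylcarbamoyl alkene would have the lower barrier by a gap it named in advance.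

Here the level is ωB97M-V/def2-TZVP//B3LYP-D3(BJ)/def2-SVP in the gas phase, energies are told in electronic energy and a barrier is measured from the separated molecules, save where something else is named. On the order of the two barriers: the blind forecast that the dimethylcarbamoyl member would have the lower barrier holds: the barrier in electronic energy above the separated molecules at ωB97M-V/def2-TZVP//B3LYP-D3(BJ)/def2-SVP in the gas phase for the cyclopropyl member, 9.6 kcal/mol, is higher than that for the dimethylcarbamoyl member, 4.7 kcal/mol. The blind forecast of 3.0 kcal/mol for the gap by which the dimethylcarbamoyl member would lie below the other, both barriers taken in electronic energy above the separated molecules at ωB97M-V/def2-TZVP//B3LYP-D3(BJ)/def2-SVP in the gas phase, came out 1.9 kcal/mol too small, which counts as a hit. Side by side, the barrier in electronic energy above the separated molecules at ωB97M-V/def2-TZVP//B3LYP-D3(BJ)/def2-SVP in the gas phase of the dimethylcarbamoyl member lies 4.9 kcal/mol below that of the cyclopropyl member. Beside that, the barrier in electronic energy above the separated molecules at B3LYP-D3(BJ)/def2-SVP in the gas phase for the cyclopropyl member, 4.6 kcal/mol, is higher than that for the dimethylcarbamoyl member, -0.1 kcal/mol.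

Now the transition states, one bond at a time. The transition state is early in both members. For what comes next, the bond orders are of Wiberg's kind, in the IAO basis and the charges are IAO charges, at B3LYP-D3(BJ)/def2-SVP. The bond to look at is S5-C7, on the atom with the changed group, and then C4-C2 at the methylene end. The two members are about the same in the C4-C2 distance, the S5-C7 distance and the charge on C4, all at the transition state. With the new ring closed at the end of the step, the reaction energy in electronic energy between the separate, relaxed molecules of the two sides at ωB97M-V/def2-TZVP//B3LYP-D3(BJ)/def2-SVP in the gas phase for the cyclopropyl member, -52.0 kcal/mol, is higher than that for the dimethylcarbamoyl member, -53.7 kcal/mol.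

Back at the transition state, the atom to look at is C7, which holds the changed group. Here the charge on C7 at the transition state of the dimethylcarbamoyl member, -0.18 e, is more negative than that at the transition state of the cyclopropyl member, -0.10 e. At S5, the atom joining C7, the charge on S5 at the transition state of the cyclopropyl member, 0.00 e, is more negative than that at the transition state of the dimethylcarbamoyl member, 0.04 e. At C2, the neighbour of C7, the charge on C2 at the transition state of the dimethylcarbamoyl member, -0.28 e, is more positive than that at the transition state of the cyclopropyl member, -0.33 e.

Does the charge on C2 go along with the barrier in this pair?

In this pair the lower barrier in electronic energy above the separated molecules at ωB97M-V/def2-TZVP//B3LYP-D3(BJ)/def2-SVP in the gas phase goes with the less negative charge on C2 at the transition state.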